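`FC(F)(F)[C:9]([CH:4]=[CH2:3])=[CH2:8].Fc1cc(F)cc(C[CH:1]=[O:5])c1`

The question is how far the barrier of one step differs from level to level when the saddle point and the minima on both sides keep their optimised structures.

The trifluoromethyl group sits on C9, which is bonded to the methylene end C8 and to C4, and C4 carries another methylene end, C3. In the other reactant, C1 holds O5 by a double bond and bears a methylene group that leads to a difluorophenyl ring. The step as drawn is `FC(F)(F)[C:9]([CH:4]=[CH2:3])=[CH2:8].Fc1cc(F)cc(C[CH:1]=[O:5])c1>>Fc1cc(F)cc(C[C@@H:1]2[CH2:8][C:9](C(F)(F)F)=[CH:4][CH2:3][O:5]2)c1`. Two bonds form, C8-C1 and C3-O5. C9-C4 rises to a double bond, and C8-C9, C4-C3 and C1-O5 each drop to a single bond. The product is a six-membered ring that contains O5, with the trifluoromethyl group still on C9 and the difluorophenyl ring attached through its methylene group to C1. The step drawn here, read from left to right, is a hetero-Diels-Alder reaction of a diene with a heterodienophile. The transition state is exo, and its reacting atoms form a ring of six atoms.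

The saddle point and the minima on both sides were optimised at B3LYP-D3(BJ)/def2-SVP, and every other level is a single point on those structures. What does each other level do to the barrier? How high is the barrier at each level? And what reaction energy belongs to each? The setting, unless another is named: electronic energy, B3LYP-D3(BJ)/def2-SVP, the gas phase, with a barrier measured from the separated molecules.

The dispersion term comes first: at B3LYP-D3(BJ)/def2-SVP, in electronic energy, the D3(BJ) dispersion term lowers the barrier, counted from the separated molecules, by 9.4 kcal/mol. A different functional and basis set come next. Set against B3LYP-D3(BJ)/def2-SVP, M06-2X/def2-TZVP//B3LYP-D3(BJ)/def2-SVP raises the barrier, counted from the separated molecules, by 6.9 kcal/mol; both barriers are in electronic energy in the gas phase. Two further levels share one functional and differ in basis set. Set against B3LYP-D3(BJ)/def2-SVP, ωB97X-D/6-311+G(d,p)//B3LYP-D3(BJ)/def2-SVP raises the barrier, counted from the separated molecules, by 5.5 kcal/mol; both barriers are in electronic energy in the gas phase. Set against B3LYP-D3(BJ)/def2-SVP, ωB97X-D/def2-TZVP//B3LYP-D3(BJ)/def2-SVP raises the barrier, counted from the separated molecules, by 7.2 kcal/mol; both barriers are in electronic energy in the gas phase.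

Now the barriers themselves, in the same order of levels. Keeping the structures of the saddle point and of the minima on both sides as B3LYP-D3(BJ)/def2-SVP gave them, the barrier in electronic energy above the separated molecules in the gas phase is 17.1 kcal/mol at B3LYP-D3(BJ)/def2-SVP, 26.5 kcal/mol at B3LYP/def2-SVP, 24.0 kcal/mol at M06-2X/def2-TZVP, 22.6 kcal/mol at ωB97X-D/6-311+G(d,p) and 24.3 kcal/mol at ωB97X-D/def2-TZVP.

What remains is the energy of the product against the two reactants. The calculation assigns the step a reaction energy of -32.5 kcal/mol between the separate, relaxed molecules of the two sides, in electronic energy at B3LYP-D3(BJ)/def2-SVP in the gas phase. The next single point yields a reaction energy of -25.7 kcal/mol between the separate, relaxed molecules of the two sides, in electronic energy at B3LYP/def2-SVP//B3LYP-D3(BJ)/def2-SVP in the gas phase. The one after it brings a reaction energy of -32.3 kcal/mol between the separate, relaxed molecules of the two sides, in electronic energy at M06-2X/def2-TZVP//B3LYP-D3(BJ)/def2-SVP in the gas phase. The two remaining single points give a reaction energy of -33.1 kcal/mol between the separate, relaxed molecules of the two sides, in electronic energy at ωB97X-D/6-311+G(d,p)//B3LYP-D3(BJ)/def2-SVP in the gas phase and a reaction energy of -31.8 kcal/mol between the separate, relaxed molecules of the two sides, in electronic energy at ωB97X-D/def2-TZVP//B3LYP-D3(BJ)/def2-SVP in the gas phase.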